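Start with the drawing, `COC(=O)[C@@:5]12[C@@H](SC)C[C@@H:1]([CH:8]=[CH:2]1)[O:9][C:7]2=O>>COC(=O)[C:5]1=[CH:2][CH:8]=[CH:1]C[C@@H]1SC.O=[C:7]=[O:9]`, and look at what sits on the reacting atoms. C5 carries four carbon neighbours: the ester group, the ring carbon bearing the methylthio group, the alkene carbon C2 and the carbonyl carbon C7. C1 carries one hydrogen, the ring oxygen O9, the alkene carbon C8 and a ring methylene. So you can see that C7 and O9 form a bridge between C5 and C1, and that C2 and C8 form a second, unsaturated bridge between the same two atoms.

The step drawn here, read from left to right, is a retro-Diels-Alder loss of carbon dioxide from the bicyclic adduct of a 2-pyrone and an alkene.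

What has to change? Two bonds break, C5-C7 and C1-O9. C5-C2 and C8-C1 each rise to a double bond, and C2-C8 drops to a single bond. In the departing fragment, O9-C7 rises to a double bond, and carbon dioxide leaves.

How hard should that be? The forecaster reasoned that the alkene next to C1 would stabilize cation-like character there. It reasoned that the ester group on C5 would stabilize negative character at that carbon. The forecaster judged that this push-pull polarization would lower the barrier. And the energy of the whole step? The forecaster argued that carbon dioxide and a conjugated diene would more than repay the two broken sigma bonds. It concluded that the step should be clearly downhill in electronic energy.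

So how high is the climb? What follows is electronic energy at ωB97M-V/def2-TZVP on geometries from B3LYP-D3(BJ)/def2-SVP in the gas phase wherever nothing else is named, with each barrier counted from the reactant at its lowest located minimum. The calculation arrives at a barrier in electronic energy above the reactant at its lowest located minimum at ωB97M-V/def2-TZVP//B3LYP-D3(BJ)/def2-SVP in the gas phase that comes to 35.6 kcal/mol. The blind forecast of 33.0 kcal/mol for the barrier in electronic energy above the reactant at its lowest located minimum at ωB97M-V/def2-TZVP//B3LYP-D3(BJ)/def2-SVP in the gas phase was 2.6 kcal/mol too low.

You can quote the same saddle point in other kinds of energy, so take them in turn. Zero-point energy comes in, and you have a barrier in electronic energy with zero-point energy above the reactant at its lowest located minimum at ωB97M-V/def2-TZVP//B3LYP-D3(BJ)/def2-SVP in the gas phase that comes to 33.1 kcal/mol. Turn to enthalpy and you find a barrier in enthalpy above the reactant at its lowest located minimum at ωB97M-V/def2-TZVP//B3LYP-D3(BJ)/def2-SVP in the gas phase that comes to 33.5 kcal/mol. The harmonic free energy brings you to a barrier in free energy (harmonic, 1 atm) above the reactant at its lowest located minimum at ωB97M-V/def2-TZVP//B3LYP-D3(BJ)/def2-SVP in the gas phase that comes to 32.7 kcal/mol. Treat the low modes after Grimme and you have a barrier in free energy (low modes after Grimme, 1 atm) above the reactant at its lowest located minimum at ωB97M-V/def2-TZVP//B3LYP-D3(BJ)/def2-SVP in the gas phase that comes to 32.8 kcal/mol.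

What is a standard state? It tells you which concentration of dissolved species a free energy refers to, or which pressure for a gas. Change it in the harmonic treatment and you have a barrier in free energy (harmonic, 1 M) above the reactant at its lowest located minimum at ωB97M-V/def2-TZVP//B3LYP-D3(BJ)/def2-SVP in the gas phase that comes to 32.7 kcal/mol. The Grimme treatment stands at a barrier in free energy (low modes after Grimme, 1 M) above the reactant at its lowest located minimum at ωB97M-V/def2-TZVP//B3LYP-D3(BJ)/def2-SVP in the gas phase that comes to 32.8 kcal/mol.

Where does the step lead? The path shows a reaction energy in electronic energy between the minima at the two ends of the path at ωB97M-V/def2-TZVP//B3LYP-D3(BJ)/def2-SVP in the gas phase that comes to -10.7 kcal/mol. It also shows a reaction energy in electronic energy between the minima at the two ends of the path at B3LYP-D3(BJ)/def2-SVP in the gas phase that comes to -16.0 kcal/mol. The separated products give a reaction energy in electronic energy between the separate, relaxed molecules of the two sides at ωB97M-V/def2-TZVP//B3LYP-D3(BJ)/def2-SVP in the gas phase that comes to -7.7 kcal/mol. The blind forecast of -14.0 kcal/mol for the reaction energy in electronic energy between the separate, relaxed molecules of the two sides at ωB97M-V/def2-TZVP//B3LYP-D3(BJ)/def2-SVP in the gas phase was 6.3 kcal/mol too low.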